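Which bonds change in the step `CC(=O)[C:7]#[N+:1][O-:6].COC[C:2]#[C:5]C>>COC[c:2]1[c:7](C(C)=O)[n:1][o:6][c:5]1C`, and what barrier does the calculation give for it?

The ring in which the bonds change has five atoms at the saddle point: C7, N1 and O6 from the nitrile oxide, C5 and C2 from the alkyne. In the nitrile oxide the chain runs from C7 through N1 to O6. C7 carries the acetyl group and is joined to N1 by a triple bond; N1 bears the formal positive charge and O6 the formal negative charge. In the alkyne, C2 and C5 are joined by a triple bond. C2 carries the methoxymethyl group and C5 carries a methyl group.

The ends of the chain are C7 and O6, and the ends of the triple bond are C2 and C5. The labels of the product say which end meets which. C7-C2 forms, joining the carbon with the acetyl group to the carbon with the methoxymethyl group. O6-C5 forms, joining the oxygen to the carbon with the methyl group. These two new bonds close the ring. Every atom of both reactants stands in the product, and no hydrogen moves.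

The product is an isoxazole, a five-membered ring of three carbons, one nitrogen and one oxygen, with N1 bonded to O6. Around the ring, C7 bears the acetyl group, C2 the methoxymethyl group and C5 the methyl group. C2-C5 and C7-N1, drawn as triple bonds in the reactants, are drawn as ring bonds of the isoxazole, and the formal charges on N1 and O6 are gone from the drawing. The three substituents stay outside the ring. What remains is the height of the barrier to this ring closure.

Each number in a solvent rests on single points at the gas-phase geometries, in electronic energy at B3LYP-D3(BJ)/def2-SVP, and is set against the gas phase; the barrier is counted from the complex of the two partners; up to 0.5 kcal/mol counts as about the same. The calculation gives this step a barrier of 16.0 kcal/mol in the gas phase. Acetonitrile raises the barrier by 0.7 kcal/mol in the conductor-like model and raises it by 0.9 kcal/mol in SMD. Toluene raises the barrier by 0.4 kcal/mol in the conductor-like model and raises it by 0.5 kcal/mol in SMD: both count as about the same as in the gas phase. Acetonitrile and toluene leave the barrier about where the other does, 0.3 kcal/mol apart, both in the conductor-like model. The charges are IAO charges. The labelled atoms are C7, N1 and O6 of the nitrile oxide and C2 and C5 of the alkyne; at them C7-C2 and O6-C5 form, and N1-O6, C7-N1 and C2-C5 change their bond order. The labelled atoms bear 0.19 e less charge, whatever its sign, at the transition state than at the reactant end of the path. In every 100 steps computed alike whose labelled atoms bear over 0.10 e less charge, signs aside, at the transition state, acetonitrile in the conductor-like model lowers the barrier in 31, raises it in 33 and leaves it about the same in 36: this step belongs to the 33 with the higher barrier; in SMD acetonitrile raises this step's barrier.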